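The bonds to be made and broken, by their atom labels, stand in this reaction: `C=[CH:4][CH:1]=O.C[CH:3](C)C>>C[C:3](C)(C)[CH:1]=O.C=[CH2:4]`. The class of this step gathers steps that start from two molecules, drawn from a public data set and recomputed at one level, in each of which, as here, a carbon-carbon bond forms, a carbon-hydrogen bond forms, a carbon-carbon bond breaks and a carbon-hydrogen bond breaks. Of a structure only the changing bonds, and which of them have an atom in common, decide on membership; 10 non-hydrogen atoms is the largest member's size.

C1-C4 and C3-H3 have to break, and C3-C1 and H3-C4 have to form. One partner, `C=[CH:4][CH:1]=O`, is propenal, an aldehyde with a vinyl group on its carbonyl carbon. C1 is that aldehyde carbon: it carries one hydrogen and a doubly bonded oxygen, and it is joined by a single bond to C4. C4 is the inner carbon of the vinyl group, carrying one hydrogen and double-bonded to a methylene end. The other partner, `C[CH:3](C)C`, is isobutane, a branched alkane with four carbons. C3 is its central carbon, carrying three methyl groups and one hydrogen, H3. The two carbons C1 and C4 are neighbours in one molecule, and C3 and H3 are neighbours in the other. At the saddle point, C1, C4, H3 and C3 form a ring of four atoms. Two new molecules come out. In `C[C:3](C)(C)[CH:1]=O`, 2,2-dimethylpropanal, C3 bears the aldehyde carbon C1 in place of H3. In `C=[CH2:4]`, ethene, C4 bears the former H3 in place of C1.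

Both barriers count from the separated molecules, at B3LYP-D3(BJ)/def2-SVP, with geometries and harmonic frequencies of that level, as ideal gases at 298.15 K and 1 atm each; in this class two molecules meet at the saddle point. Three terms lead from the electronic barrier to the free energy of activation: zero-point energy, thermal enthalpy, and minus the temperature times the entropy, each as a change. A correction of +9.2 kcal/mol leads from this step's barrier of 79.5 kcal/mol in electronic energy to 88.7 kcal/mol in free energy. Taken alone the entropy term amounts to +11.9 kcal/mol; joining two freely moving molecules into one unit at the saddle point trades translation and rotation for vibration. 85 steps counted for the class: a median correction of +9.8 kcal/mol, four in five between +8.4 kcal/mol and +11.1 kcal/mol; this step's correction lies inside that range. With only the electronic barrier of a further step in hand: add 9.8 kcal/mol, keep 1.4 kcal/mol as margin; at least four of five counted steps lay inside. Here: 89.3 kcal/mol by the sum, 88.7 kcal/mol by the calculation: 0.6 kcal/mol apart, inside the margin.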